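`C[C:2](=[CH2:1])[C:5](F)=[CH2:8].C1CC1[CH:7]=[O:9]>>C[C:2]1=[C:5](F)[CH2:8][C@H:7](C2CC2)[O:9][CH2:1]1`

`C[C:2](=[CH2:1])[C:5](F)=[CH2:8].C[CH:7]=[O:9]>>C[C:2]1=[C:5](F)[CH2:8][C@H:7](C)[O:9][CH2:1]1`

Each of the two reactions drawn here, read from left to right, is a hetero-Diels-Alder reaction of a diene with a heterodienophile.

One group separates the cyclopropyl member from the methyl member: the aldehyde carbon C7 carries a cyclopropyl ring in the cyclopropyl member and a methyl group in the methyl member. That group sits directly on a reacting atom: C7 is one end of a new bond. The diene is the same molecule in both reactions, a four-carbon chain running C1, C2, C5, C8, with a methyl group on C2, a fluorine on C5 and a methylene carbon at each end. The aldehyde brings its C7-O9 double bond, with cyclopropanecarbaldehyde as the partner in the cyclopropyl member and acetaldehyde in the methyl member. In both reactions, two bonds form: C8-C7 and C1-O9. C7-O9, C2-C1 and C8-C5 each drop to a single bond, and C5-C2 rises to a double bond. Each product is a six-membered ring of C2, C5, C8, C7, O9 and C1, with oxygen as its one heteroatom. The methyl group stays on C2 and the fluorine on C5, and C7 is drawn as a stereocentre bearing the group from the aldehyde.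

Either member's barrier starts from the separated molecules; each structure is the one optimised at B3LYP-D3(BJ)/def2-SVP, whatever the level of its energy; the kind of energy and the medium stay the same throughout: electronic energy, in the gas phase; gaps of 1.0 kcal/mol or less are left uncalled.

The cyclopropyl member's barrier stands at 22.9 kcal/mol and the methyl member's at 20.3 kcal/mol at B3LYP-D3(BJ)/def2-SVP, a gap of 2.6 kcal/mol with the methyl member as the lower.

The cyclopropyl member comes to a barrier of 27.9 kcal/mol at ωB97M-V/def2-TZVP, the methyl member to one of 26.0 kcal/mol: the two lie 1.9 kcal/mol apart, and the methyl member has the lower barrier.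

Set against B3LYP-D3(BJ)/def2-SVP, ωB97M-V/def2-TZVP moves the cyclopropyl member's barrier by +5.0 kcal/mol and the methyl member's by +5.7 kcal/mol; the gap between the two, counted as the methyl member's barrier less the cyclopropyl member's, changes from -2.6 kcal/mol to -1.9 kcal/mol, by 0.7 kcal/mol.

Over 509 counted pairs, made of 516 reactions of this class, a barrier's move has a median size of 5.1 kcal/mol, a gap's move one of 0.5 kcal/mol, and eight of ten gaps move by no more than 0.9 kcal/mol; where the gap is called at B3LYP-D3(BJ)/def2-SVP, in 357 pairs, the order holds at ωB97M-V/def2-TZVP in 331, turns in 1 and is too close to call in 25; this pair is among those counted.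

When a further pair of the class is taken up, the gap at B3LYP-D3(BJ)/def2-SVP stands for the gap at ωB97M-V/def2-TZVP, give or take 0.9 kcal/mol in eight cases of ten; against a gap's 0.5 kcal/mol, a barrier's own median move is 5.1 kcal/mol: twice as much or more; the 0.9 kcal/mol comes from the spread of the gaps' moves and says nothing of the error of either level.

Worked on this pair: a move of 0.7 kcal/mol, within the allowance of 0.9 kcal/mol; the methyl member has the lower barrier at B3LYP-D3(BJ)/def2-SVP and at ωB97M-V/def2-TZVP alike: the order holds.

How often such an estimate holds was counted on some computed cases of the class; for further cases it may hold less often.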